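Start with the groups you can read off the drawing: `C[N-:9][N+:3]#[C:1]C(F)(F)F.C1CC[C:5](=[O:2])C1>>C[N:9]1[N:3]=[C:1](C(F)(F)F)[O:2][C:5]12CCCC2`. What sits on the three-atom chain of the left-hand molecule, `C[N-:9][N+:3]#[C:1]C(F)(F)F`? A methyl group stands on N9, which carries the negative charge, and a trifluoromethyl group stands on C1, with N3 between them bearing the positive charge. And the partner, `[O:2]=[C:5]1CCCC1`? That is cyclopentanone, whose carbonyl carbon C5 is double-bonded to O2 and flanked by two ring methylene groups. The step drawn here, read from left to right, is a 1,3-dipolar cycloaddition of a nitrile imine to a carbonyl group. On the product side you have one neutral molecule, `C[N:9]1[N:3]=[C:1](C(F)(F)F)[O:2][C:5]12CCCC2`. Which bonds are new? Two of them: C1-O2 forms, and N9-C5 forms. What is gone? No atom leaves either molecule. The triple bond C1-N3 is a double bond on the product side, and the carbonyl bond O2-C5 drops to a single bond. N9, N3, C1, O2 and C5 make up a new five-membered ring. Where does that leave C5? It stands in two rings, the new one and the carbocycle of five atoms, and carries N9, O2 and two ring carbons. The comparison is of electronic energies in the gas phase; the geometries come from B3LYP-D3(BJ)/def2-SVP and stay the same at both levels; by reaction energy is meant the difference between the separate, relaxed molecules of the two sides. This step's reaction energy reads -50.0 kcal/mol at B3LYP-D3(BJ)/def2-SVP and -42.3 kcal/mol at B3LYP-D3(BJ)/def2-TZVP; the shift is +7.7 kcal/mol. In this class, with 67 steps counted, shifts run from +5.2 kcal/mol to +7.9 kcal/mol in eight cases of ten, with a median of +6.4 kcal/mol; this step is among those counted and lies inside that span. For a further step of this class, add 6.4 kcal/mol to the value at B3LYP-D3(BJ)/def2-SVP, and the result estimates that step's reaction energy at B3LYP-D3(BJ)/def2-TZVP, usually to within 1.5 kcal/mol (how far that span reaches from its median); the margin is on the shift between the two levels alone, not on how accurate either level is. This step by the rule: -50.0 kcal/mol plus 6.4 kcal/mol comes to -43.6 kcal/mol, where B3LYP-D3(BJ)/def2-TZVP gives -42.3 kcal/mol; the two values lie 1.3 kcal/mol apart, inside the margin.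

How often such an estimate holds was counted on some computed cases of the class; for further cases it may hold less often.

On the same geometries the more reliable ωB97M-V/def2-TZVP gives this step a reaction energy of -55.3 kcal/mol.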